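The bond to make and the bond to break can be read from `N#Cc1ccc(/[CH:1]=[O+:7]/[BH3-:3])cc1>>N#Cc1ccc([CH2:1][O:7][BH2:3])cc1`. H3-C1 forms, and B3-H3 breaks. The step drawn here, read from left to right, is a hydride shift from boron to carbon in the Lewis adduct of a borane and a carbonyl compound. On the left stands an aromatic aldehyde with boron attached at its carbonyl oxygen. C1 is the carbonyl carbon: it carries one hydrogen, a double bond to O7 and a benzene ring, and that ring has a cyano group para to C1. O7 bears a formal positive charge and B3 a formal negative charge. B3 holds three hydrogens, H3 among them, and its fourth bond runs to O7. On the right stands a neutral molecule with no formal charges anywhere. H3 passes from B3 to C1, which then carries two hydrogens. C1-O7 drops to a single bond. O7 now has two single bonds and links C1 to B3. The neighbours of B3 on the right are two hydrogens and O7, three atoms where the left side has four. Electronic energies in the gas phase are used throughout; the geometries come from B3LYP-D3(BJ)/def2-SVP and stay the same at both levels; each reaction energy is taken between the reactant and the product, each at its lowest located minimum. The reaction energy of this step is -39.0 kcal/mol at M06-2X/def2-TZVP, -37.0 kcal/mol at ωB97M-V/def2-TZVP; that is a shift of +2.0 kcal/mol. For this class (253 counted steps), shifts run from +1.8 kcal/mol to +2.6 kcal/mol in eight cases of ten, with a median of +2.2 kcal/mol; this step, one of those counted, lies inside that span. For a further step of this class, add 2.2 kcal/mol to the value at M06-2X/def2-TZVP, and the result estimates that step's reaction energy at ωB97M-V/def2-TZVP, with a margin of 0.4 kcal/mol, as far as that span reaches from the median; what the margin covers is the shift's spread among the counted steps, not the error of either level. Worked on this step, -39.0 kcal/mol plus 2.2 kcal/mol makes -36.8 kcal/mol; the calculation at ωB97M-V/def2-TZVP has -37.0 kcal/mol, a gap of 0.2 kcal/mol, inside the margin.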